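Notes to self, starting at the reactant end, where every bond is still as drawn. One partner is `Cl[C:9]#[N+:1][O-:3]` and the other partner is `COB(OC)[C:8]#[CH:6]`. The whole step as drawn: `Cl[C:9]#[N+:1][O-:3].COB(OC)[C:8]#[CH:6]>>COB(OC)[c:8]1[c:9](Cl)[n:1][o:3][cH:6]1`.

Take the chlorine-bearing partner along its chain: a chlorine on C9, a triple bond from C9 to N1, then a single bond from N1 to O3. N1 holds the formal plus charge and O3 holds the formal minus charge. In the other partner, C8 and C6 share a triple bond, C8 carries the boron with its two methoxy groups, and C6 carries the lone hydrogen.

The step drawn here, read from left to right, is a 1,3-dipolar cycloaddition of a nitrile oxide to an alkyne.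

Now the right-hand side of the drawing. Two bonds form, C9-C8 and O3-C6. That joins the two chains end to end, so a ring of five atoms closes: C8, C9, N1, O3, C6. The chlorine stays on C9, the boron stays on C8 and the hydrogen stays on C6. C9-N1 and C8-C6, both drawn triple on the left, stand in the ring on the right. N1-O3 stands in that ring as well, and the formal charges on N1 and O3 are gone from the drawing.

Ground rules for these notes: the level is B3LYP-D3(BJ)/def2-SVP in the gas phase, the energies are given in electronic energy and a barrier is counted from the complex of the two partners, unless something else is named. For the bonds, bond orders are Wiberg bond orders in the IAO basis. The path runs in one stage.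

Now along the path, from the reactant end. Where does the transition state lie? The transition state lies at 24% of the stretch of the path in which the bonds change. The atoms to watch on this stretch are C9, C8, O3 and C6: once 25% of the stretch of the path in which the bonds change lies behind, the electronic energy at B3LYP-D3(BJ)/def2-SVP in the gas phase has come to 9.6 kcal/mol above the complex of the two partners; C9-C8 measures 2.30 Å (bond order 0.22), O3-C6 measures 2.28 Å (0.22).

How high is the barrier? The climb comes out as a 9.6 kcal/mol barrier above the complex of the two partners, in electronic energy at B3LYP-D3(BJ)/def2-SVP in the gas phase, and right beside it stands a 12.0 kcal/mol barrier above the complex of the two partners, in electronic energy at ωB97M-V/def2-TZVP//B3LYP-D3(BJ)/def2-SVP in the gas phase.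

How far have the two forming bonds come at the transition state? At the transition state the two forming bonds stand, on average, at 17% of their change in bond order; under 40% counts as early and over 60% as late, so it is early; the per cent of the stretch measures something else, the place on the way.

Then C9-C8 and O3-C6 again, on the other side of the barrier: once 76% of the stretch of the path in which the bonds change lies behind, the electronic energy at B3LYP-D3(BJ)/def2-SVP in the gas phase has come to 36.8 kcal/mol below the complex of the two partners; C9-C8 measures 1.67 Å (bond order 0.94), O3-C6 measures 1.72 Å (0.84).

At 76% of that stretch the path is not yet at its end: the energy there lies 45.1 kcal/mol above the minimum at the product end of the path. Over the whole step the calculation gives a -81.9 kcal/mol reaction energy between the minima at the two ends of the path, in electronic energy at B3LYP-D3(BJ)/def2-SVP in the gas phase.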